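Start with the ring as drawn. `O=C1C=C[C:1](=O)[C:2](Br)=[CH:6]1` has two carbonyl groups, a bromine on C2 and a hydrogen on C6. C2 is joined to the carbonyl carbon C1 on one side and to C6 on the other. C6 has the second carbonyl carbon as its other ring neighbour. The incoming partner is the anion `[CH2:5]=[CH:9][O-:7]`, and its oxygen, O7, bonds to C6: `[CH2:5]=[CH:9][O-:7].O=C1C=C[C:1](=O)[C:2](Br)=[CH:6]1>>O=C1C=C[C:1]([O-])=[C:2](Br)[C@@H:6]1[O:7][CH:9]=[CH2:5]`. In the drawn product, C6-C2 drops to a single bond, C2-C1 rises to a double bond, and the oxygen on C1 ends singly bonded and carries the negative charge. The carbon-halogen bond stays in place as drawn.

The chloro member runs the same way on `O=C1C=C[C:1](=O)[C:2](Cl)=[CH:6]1`. The one change is the halogen on C2, and C2 is the direct neighbour of C6, where the new bond forms.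

What should swapping one halogen for the other do? The forecaster reasoned that the halogen would pull electrons through the bonds and give a lone pair back into the ring. It expected chlorine to do both somewhat more strongly than bromine. It thought bromine more polarizable and able to take up more of the growing charge. The forecaster concluded that the bromo quinone should be the marginally better acceptor. It expected the two barriers to come out about the same, with a slight lean toward bromo.

Unless something else is named, barriers are counted from the separated molecules and given in electronic energy, in a conductor-like polarizable continuum model of dimethyl sulfoxide, at ωB97M-V/def2-TZVP//B3LYP-D3(BJ)/ma-def2-SVP (with p functions on hydrogen); the geometries were optimised in that medium too. The blind forecast that the two barriers would come out about the same does not hold: the barrier in electronic energy above the separated molecules at ωB97M-V/def2-TZVP//B3LYP-D3(BJ)/ma-def2-SVP (with p functions on hydrogen) in a conductor-like polarizable continuum model of dimethyl sulfoxide for the bromo member, -5.8 kcal/mol, is lower than that for the chloro member, -4.6 kcal/mol. Member against member, the barrier in electronic energy above the separated molecules at ωB97M-V/def2-TZVP//B3LYP-D3(BJ)/ma-def2-SVP (with p functions on hydrogen) in a conductor-like polarizable continuum model of dimethyl sulfoxide of the bromo member lies 1.2 kcal/mol below that of the chloro member. Now the size of that gap. The blind forecast of 0.4 kcal/mol for the gap between the two barriers in electronic energy above the separated molecules at ωB97M-V/def2-TZVP//B3LYP-D3(BJ)/ma-def2-SVP (with p functions on hydrogen) in a conductor-like polarizable continuum model of dimethyl sulfoxide came out 0.8 kcal/mol too small.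

Next come the same two barriers from the method that supplied the geometries. The barrier in electronic energy above the separated molecules at B3LYP-D3(BJ)/ma-def2-SVP (with p functions on hydrogen) in a conductor-like polarizable continuum model of dimethyl sulfoxide for the chloro member, -5.6 kcal/mol, and that for the bromo member, -5.7 kcal/mol, are about the same.

Now to the transition states themselves. Bond orders are Wiberg bond orders in the IAO basis, at B3LYP-D3(BJ)/ma-def2-SVP (with p functions on hydrogen). The transition state is central in both members.

Where does the step end for each halogen? The reaction energy in electronic energy between the separate, relaxed molecules of the two sides at ωB97M-V/def2-TZVP//B3LYP-D3(BJ)/ma-def2-SVP (with p functions on hydrogen) in a conductor-like polarizable continuum model of dimethyl sulfoxide for the bromo member, -13.5 kcal/mol, is lower than that for the chloro member, -12.1 kcal/mol.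

Back at the transition state, the bond to look at is O7-C6, on the carbon beside the halogen. O7-C6 at the transition state of the bromo member, 1.75 Å, is shorter than that bond at the transition state of the chloro member, 1.85 Å.

Does that distance go along with the barrier in this pair?

In this pair the lower barrier in electronic energy above the separated molecules at ωB97M-V/def2-TZVP//B3LYP-D3(BJ)/ma-def2-SVP (with p functions on hydrogen) in a conductor-like polarizable continuum model of dimethyl sulfoxide goes with the shorter O7-C6 distance at the transition state.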